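The dimethoxymethyl member: `COC(OC)[C:8]([N:6](C)[CH2:2][CH:4]=[CH2:5])=[CH2:1]>>COC(OC)/[C:8](=[N:6]/C)[CH2:1][CH2:5][CH:4]=[CH2:2]`

The propyl member: `CCC[C:8]([N:6](C)[CH2:2][CH:4]=[CH2:5])=[CH2:1]>>CCC/[C:8](=[N:6]/C)[CH2:1][CH2:5][CH:4]=[CH2:2]`

One class holds both reactions shown: taken from left to right as drawn, either one is a Claisen-type [3,3]-sigmatropic rearrangement of an allyl vinyl or allyl aryl ether, sulfide or amine.

Same in both members: the labelled atoms C1, C2, C4, C5, N6 and C8, and every bond change among them, so I only need to write those out once. Left-hand side: a tertiary amine. N6 carries a methyl group, an allyl chain through C2, with the double bond between C4 and C5, and a vinyl unit through C8, with the double bond between C1 and C8. Right-hand side: an imine, with N6 double-bonded to C8 and still carrying its methyl group. C8 now holds a four-carbon chain that runs C1, C5, C4, C2 and ends in a double bond between C4 and C2.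

Bond changes: C1-C5 forms as the new carbon-carbon bond, and N6-C2 breaks. C8-N6 rises to a double bond, and C2-C4 rises to a double bond. C1-C8 drops to a single bond, and C4-C5 drops to a single bond.

The one group that differs sits on C8: the dimethoxymethyl member has a carbon bearing two methoxy groups there, and the propyl member has a straight three-carbon chain. On both sides of each reaction, that group is attached directly to C8, an atom whose bonds change.

Neither the kind of energy nor the medium changes: each number is an electronic reaction energy in the gas phase; either member's reaction energy is a difference between the reactant and the product, each at its lowest located minimum: right-hand side less left-hand side; the same structures, those optimised at B3LYP-D3(BJ)/def2-SVP, are used at both levels; lower means more negative or less positive, and a lower member is named only where the two differ by more than 1.0 kcal/mol.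

At M06-2X/def2-TZVP the dimethoxymethyl member shows a reaction energy of -5.5 kcal/mol, the propyl member one of -6.9 kcal/mol: the propyl member is lower in reaction energy by 1.4 kcal/mol.

The dimethoxymethyl member has a reaction energy of -7.4 kcal/mol at ωB97M-V/def2-TZVP, the propyl member one of -8.1 kcal/mol: a difference of 0.7 kcal/mol, too close to call.

The difference, the propyl member's reaction energy less the dimethoxymethyl member's, is itself a reaction energy: that of a formal exchange, the propyl member's reaction run forwards and the dimethoxymethyl member's run backwards.

From M06-2X/def2-TZVP to ωB97M-V/def2-TZVP, -1.9 kcal/mol is the shift of the dimethoxymethyl member's reaction energy and -1.2 kcal/mol that of the propyl member's; with its sign, the difference is -1.4 kcal/mol before and -0.7 kcal/mol after the change, 0.7 kcal/mol apart.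

From 1,490 reactions of this class 1,459 pairs were formed and counted: the median shift of a reaction energy is 2.6 kcal/mol in size, the median change of a difference 0.3 kcal/mol; eight in ten differences change by 0.5 kcal/mol or less; a lower member can be named at M06-2X/def2-TZVP in 1,037 pairs: at ωB97M-V/def2-TZVP the same member is lower in 982, the other in none, and the call is too close in 55; this pair is part of that count.

If the pair is a new one of this class, the difference at M06-2X/def2-TZVP serves as the estimate at ωB97M-V/def2-TZVP, to within 0.5 kcal/mol eight times out of ten; in 982 of the 1,037 ranked pairs the lower member stays the same; one reaction energy alone shifts by 2.6 kcal/mol in the median, at least double the 0.3 kcal/mol of a difference; whether either level is right in itself, these counts do not say.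

For this pair the rule is off by 0.7 kcal/mol, a miss outside the 0.5 kcal/mol that covers eight pairs in ten; the propyl member lies lower at M06-2X/def2-TZVP, while at ωB97M-V/def2-TZVP no lower member can be named.

How often such an estimate holds was counted on some computed cases of the class; for further cases it may hold less often.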